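In `[CH:1]#[N+:2][S-:6].c1ccc([C:3](c2ncco2)=[O:8])cc1>>c1ccc([C@@:3]2(c3ncco3)[S:6][N:2]=[CH:1][O:8]2)cc1`, the carbonyl carbon C3 carries a phenyl ring and an oxazole ring, and the oxazole is attached through the carbon that lies between its nitrogen and its oxygen. C1, the carbon end of the other partner, carries one hydrogen beside its bond to N2. The step drawn here, read from left to right, is a 1,3-dipolar cycloaddition of a nitrile sulfide to a carbonyl group.

Take the small partner, `[CH:1]#[N+:2][S-:6]`, to begin with. It is a chain of three heavy atoms, C1, N2 and S6. C1 and N2 are joined by a triple bond, N2 and S6 by a single bond, and the drawing puts a formal positive charge on N2 and a formal negative charge on S6. The ketone `[O:8]=[C:3](c1ccccc1)c1ncco1` brings a double bond between C3 and O8, and its two rings are the other substituents on C3.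

The two ends of the chain add across that double bond. The bond C1-O8 forms, joining the carbon end to the carbonyl oxygen. The bond S6-C3 forms, joining the sulfur end to the carbonyl carbon. In the same step C1-N2 drops to a double bond and O8-C3 drops to a single bond. The atoms of the phenyl ring and the oxazole ring are drawn the same way on both sides.

The product `[CH:1]1=[N:2][S:6][C@@:3](c2ccccc2)(c2ncco2)[O:8]1` holds a new five-membered ring made of C3, S6, N2, C1 and O8. C3 now bears sulfur, oxygen and both rings and is drawn as a stereocentre, C1 bears its hydrogen, O8 and a double bond to N2, and the formal charges are gone.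

Barriers from the separated molecules, in electronic energy, in the gas phase, on geometries optimised at B3LYP-D3(BJ)/def2-SVP. +3.0 kcal/mol: by so much this step's barrier moves from B3LYP-D3(BJ)/def2-SVP, 2.1 kcal/mol, to B3LYP-D3(BJ)/def2-TZVP, 5.1 kcal/mol. In its class, 42 steps computed alike, the same change comes to +3.3 kcal/mol in the median and to between +2.3 kcal/mol and +4.1 kcal/mol in eight of ten: this step lies inside that span. A next step of this class computed alike: its barrier at B3LYP-D3(BJ)/def2-SVP plus the class's median, give or take 1.0 kcal/mol, is what to expect at B3LYP-D3(BJ)/def2-TZVP: it held in eight of ten or more of these steps. On this step itself 2.1 kcal/mol with the median added gives 5.4 kcal/mol, 0.3 kcal/mol from the 5.1 kcal/mol at B3LYP-D3(BJ)/def2-TZVP: within that allowance; without the median added the miss is 3.0 kcal/mol; this step is itself among the 42 steps counted.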